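`C[NH:4][C:8](=O)[N:7]=[C:5]=N`

A: Start with the ring of reacting atoms at the saddle point. It has four members: N4, C8, N7 and C5.
B: Show me the reactant, so that I can place them.
A: It is `C[NH:4][C:8](=O)[N:7]=[C:5]=N`. N4 carries a methyl group and a hydrogen and is bonded to the carbonyl carbon C8. C8 is bonded to N7, and N7 is bonded to C5, which ends in a terminal nitrogen.
B: And the product?
A: `[H]/N=[C:5](\[N:7]=[C:8]=O)[NH:4]C`. The methylamino group has moved. N4-C5 forms and N4-C8 breaks. As drawn, N7-C5 drops to a single bond, and C8-N7 rises to a double bond.
B: So the amino nitrogen walks from one carbon to the other across N7, and both carbons keep their link to N7. Where were the structures optimised?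
A: The saddle point and the minima on both sides were optimised at B3LYP-D3(BJ)/def2-SVP; every other level is a single point on those geometries.
B: Then my questions. How high is the barrier at the level of the geometries? How does the number move when the dispersion term is left out, and when a different level is put on the same structures?
A: A convention before any number: what follows is electronic energy at B3LYP-D3(BJ)/def2-SVP in the gas phase wherever nothing else is named, with each barrier counted from the minimum at the reactant end of the path.
B: Good. The barrier, then.
A: For the migration of N4 the calculation gives a barrier in electronic energy above the minimum at the reactant end of the path at B3LYP-D3(BJ)/def2-SVP in the gas phase that comes to 34.2 kcal/mol.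
B: And the two ends of the path against each other?
A: Between them stands a reaction energy in electronic energy between the minima at the two ends of the path at B3LYP-D3(BJ)/def2-SVP in the gas phase that comes to -0.5 kcal/mol.
B: Now leave out the dispersion term.
A: That single point yields a barrier in electronic energy above the minimum at the reactant end of the path at B3LYP/def2-SVP//B3LYP-D3(BJ)/def2-SVP in the gas phase that comes to 35.1 kcal/mol.
B: What is the shift?
A: Here, at B3LYP-D3(BJ)/def2-SVP, in electronic energy, the D3(BJ) dispersion term moves the barrier, counted from the minimum at the reactant end of the path, by 0.9 kcal/mol, which counts as about the same.
B: And the reaction energy there?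
A: It comes out as a reaction energy in electronic energy between the minima at the two ends of the path at B3LYP/def2-SVP//B3LYP-D3(BJ)/def2-SVP in the gas phase that comes to 0.4 kcal/mol.
B: On to the remaining level.
A: There the same step has a barrier in electronic energy above the minimum at the reactant end of the path at ωB97M-V/def2-TZVP//B3LYP-D3(BJ)/def2-SVP in the gas phase that comes to 32.4 kcal/mol.
B: The reaction energy too, please.
A: The computed value is a reaction energy in electronic energy between the minima at the two ends of the path at ωB97M-V/def2-TZVP//B3LYP-D3(BJ)/def2-SVP in the gas phase that comes to -0.4 kcal/mol.
B: And the shift of the barrier against the level of the geometries?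
A: For this saddle point, in electronic energy in the gas phase, the change from B3LYP-D3(BJ)/def2-SVP to ωB97M-V/def2-TZVP//B3LYP-D3(BJ)/def2-SVP lowers the barrier, counted from the minimum at the reactant end of the path, by 1.8 kcal/mol.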